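`N#C[C:4]([O:1][CH2:9][CH:8]=[CH2:3])=[S:5]`

You need one bond made, S5-C3, and one broken, O1-C9; find both atom pairs in the reaction as drawn: `N#C[C:4]([O:1][CH2:9][CH:8]=[CH2:3])=[S:5]>>N#C[C:4](=[O:1])[S:5][CH2:3][CH:8]=[CH2:9]`. As drawn, from left to right, this step is a [3,3] rearrangement of an O-allylic thiono compound to the S-allylic thiolo compound, drawn as one step. What do you have on the left, `[CH2:3]=[CH:8][CH2:9][O:1][C:4](=[S:5])C#N`? C4 bears a cyano group, a single bond to O1 and a double bond to S5. O1 bears a three-carbon allyl chain, running from the methylene carbon C9 through C8 to the terminal methylene carbon C3. What has to happen to the other bonds to reach the right side, `[CH2:9]=[CH:8][CH2:3][S:5][C:4](=[O:1])C#N`? C4-O1 rises to a double bond and S5-C4 drops to a single bond. Along the chain, C9-C8 rises to a double bond and C8-C3 drops to a single bond. S5 now bears the chain at C3, and C9 is the terminal methylene carbon. Nothing was optimised in a solvent model: the gas-phase geometries are kept, and the energy in such a model is computed on them as they are; each barrier stands above the reactant at its lowest located minimum; the barriers told here are electronic energies, all at B3LYP-D3(BJ)/def2-SVP. This step has a barrier of 25.7 kcal/mol in the gas phase and one of 22.6 kcal/mol in a conductor-like polarizable continuum model of acetonitrile; that makes a shift of -3.1 kcal/mol. With 367 steps of this class counted, the median shift of the barrier is -1.6 kcal/mol; eight of ten lie between -2.5 kcal/mol and -0.5 kcal/mol; this step, itself counted, lies below that span. With a further step of the class in view, the estimate of the barrier in the conductor-like model of acetonitrile is the value in the gas phase less 1.6 kcal/mol; the margin that goes with the estimate is 1.1 kcal/mol, the span's greatest distance from the median; no error of a continuum model is in that margin, only the spread of the shift; at 1.1 kcal/mol the margin is over half of the median's 1.6 kcal/mol: the rule says which way the barrier shifts rather than how far. This step's barrier by the rule is 25.7 kcal/mol less 1.6 kcal/mol, which is 24.1 kcal/mol, and the calculation in the conductor-like model of acetonitrile has 22.6 kcal/mol; the gap, 1.5 kcal/mol, lies outside the margin; the barrier in the gas phase, left as it is, lies 3.1 kcal/mol from the value computed in the conductor-like model of acetonitrile.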